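Start with what cannot be in dispute: the atoms. Both paths begin from the same pair of molecules and end at the same drawn product, and the whole change can be written once: `C/[N:6]=[N+:8](\C)[N-:4]C.C1[CH:1]=[CH:5]1>>C[N:6]1[N:8](C)[N:4](C)[C@H:5]2C[C@@H:1]12`. One partner is `C/[N:6]=[N+:8](\C)[N-:4]C`, a chain of three nitrogens, N6, N8 and N4, each carrying a methyl group. As drawn, N8 bears the positive formal charge, N4 bears the negative one, and a double bond joins N6 to N8. The other partner is `C1[CH:1]=[CH:5]1`, a three-membered carbon ring with its double bond between C1 and C5 and a methylene group at the third corner.

What has to change can be read off the drawings. Two bonds form: N6-C1 and N4-C5. N6-N8 drops to a single bond, and C1-C5 drops to a single bond. The product, `C[N:6]1[C@@H:1]2C[C@@H:5]2[N:4](C)[N:8]1C`, holds a five-membered ring of N6, N8, N4, C5 and C1, and it still holds the three-membered ring, which shares C1-C5 with the new ring.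

Both paths make exactly these bonds. What, then, separates them? A name: one is the endo path, the other the exo path, and on each the reacting atoms form a ring of five atoms at the transition state. The list of bonds offers no means of telling them apart, and a careful reader has to ask for evidence at every point. Does either new bond run ahead of its partner on either path? Where between reactants and product does each transition state stand? How high is each barrier, and what is the gap between them worth? Does anything in the bond orders or charges tell the two paths apart?

To speak of how far a bond has come, a yardstick is needed: the charges are IAO charges and the bond orders are of Wiberg's kind, in the IAO basis, at B3LYP-D3(BJ)/def2-SVP.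

Take the endo path, with N6-C1 and N4-C5 both being made. Which of the two has come further at the saddle point? In the calculation, at the endo transition state, N6-C1 and N4-C5 are about equally far along. Now the exo path, put to the same test: does its pair of new bonds behave differently? Here, at the exo transition state, N6-C1 and N4-C5 are about equally far along. Where along the road from reactants to product do these saddle points stand? The transition state is early in both paths.

Position on the road is one question, height another, and a height needs a convention. Unless something else is named, an energy here is an electronic energy at ωB97M-V/def2-TZVP on geometries from B3LYP-D3(BJ)/def2-SVP in the gas phase, and a barrier is counted from the separated molecules. What are the two heights, then? For the pair, the barrier in electronic energy above the separated molecules at ωB97M-V/def2-TZVP//B3LYP-D3(BJ)/def2-SVP in the gas phase on the endo path, 12.7 kcal/mol, and that on the exo path, 13.1 kcal/mol, are about the same. Two numbers side by side invite a subtraction, and a sceptic asks what the result is worth. Set against each other, the barrier in electronic energy above the separated molecules at ωB97M-V/def2-TZVP//B3LYP-D3(BJ)/def2-SVP in the gas phase of the exo path and that of the endo path lie 0.4 kcal/mol apart, which counts as about the same. On the matter of naming one path, the endo path and the exo path lie too close to name a winner.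

Is there anything at the transition states that sets them apart? The progress of the two new bonds and the charges on the four atoms that carry them are the places to look. Side by side, the two paths are about the same in the share of its change in bond order that N6-C1 has made, the share of its change in bond order that N4-C5 has made, the charge on N6, the charge on N4, the charge on C1 and the charge on C5, all at the transition state.

What of the end of the road, where both paths arrive at one drawn product? The endo path comes to a reaction energy on the endo path of -58.9 kcal/mol in electronic energy between the separate, relaxed molecules of the two sides at ωB97M-V/def2-TZVP//B3LYP-D3(BJ)/def2-SVP in the gas phase. The exo path comes to a reaction energy on the exo path of -58.9 kcal/mol in electronic energy between the separate, relaxed molecules of the two sides at ωB97M-V/def2-TZVP//B3LYP-D3(BJ)/def2-SVP in the gas phase. Compared directly, the reaction energy in electronic energy between the separate, relaxed molecules of the two sides at ωB97M-V/def2-TZVP//B3LYP-D3(BJ)/def2-SVP in the gas phase on the endo path, -58.9 kcal/mol, and that on the exo path, -58.9 kcal/mol, are about the same.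

One check remains, on the geometry's own level. Do the two barriers stand apart there? The endo path has a barrier of 8.4 kcal/mol in electronic energy above the separated molecules at B3LYP-D3(BJ)/def2-SVP in the gas phase on the endo path. The exo path has a barrier of 8.3 kcal/mol in electronic energy above the separated molecules at B3LYP-D3(BJ)/def2-SVP in the gas phase on the exo path. As a pair, the barrier in electronic energy above the separated molecules at B3LYP-D3(BJ)/def2-SVP in the gas phase on the endo path, 8.4 kcal/mol, and that on the exo path, 8.3 kcal/mol, are about the same.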